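Notes to self, what the drawing gives. The dimethoxyboryl member as drawn: `CC[C:8]#[N+:5][O-:4].COB(OC)[C:2]#[CH:1]>>CC[c:8]1[n:5][o:4][c:2](B(OC)OC)[cH:1]1`. The methoxy member has the same dipole, `CC[C:8]#[N+:5][O-:4]`, and its alkyne is `[CH:1]#[C:2]OC` where the other has `[CH:1]#[C:2]B(OC)OC`. The one thing changed is the group on C2: a dimethoxyboryl group in one member, a methoxy group in the other. C2 gains a bond: O4-C2 forms. The group stands directly on a reacting atom. C1 carries a hydrogen, and C8-C1 forms at that end. Two bonds form, and a ring of five atoms closes. The ethyl group on C8 is the same in both.

The forecaster pictured C8 as the electrophilic end of the dipole and O4 as the nucleophilic end. It reasoned that the methoxy group would push electron density onto C1 and leave C2 ready to accept O4. The forecaster expected that to be a matched pairing. The forecaster argued that the dimethoxyboryl group would lower the empty orbital of the alkyne but polarize it the wrong way for these two bonds. It judged that the two methoxy groups on boron would also blunt the accepting power of boron. The forecaster concluded that the boryl member would gain less from orbital lowering than the methoxy member would gain from matched polarization. The forecaster expected the methoxy member to have the lower barrier, and the forecaster also guessed a margin for the gap.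

For the energies: unless something else is named, barriers are counted from the separated molecules and given in electronic energy, in the gas phase, at ωB97M-V/def2-TZVP//B3LYP-D3(BJ)/def2-SVP. On the order of the two barriers, the blind forecast that the methoxy member would have the lower barrier does not hold: the barrier in electronic energy above the separated molecules at ωB97M-V/def2-TZVP//B3LYP-D3(BJ)/def2-SVP in the gas phase for the methoxy member, 13.6 kcal/mol, is higher than that for the dimethoxyboryl member, 11.2 kcal/mol. The blind forecast of 2.0 kcal/mol for the gap by which the methoxy member would lie below the other, both barriers taken in electronic energy above the separated molecules at ωB97M-V/def2-TZVP//B3LYP-D3(BJ)/def2-SVP in the gas phase, came out 4.4 kcal/mol too large.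

For the swap on C2, the barrier in electronic energy above the separated molecules at ωB97M-V/def2-TZVP//B3LYP-D3(BJ)/def2-SVP in the gas phase of the methoxy member lies 2.4 kcal/mol above that of the dimethoxyboryl member. A second pair of barriers sits beside that one: the barrier in electronic energy above the separated molecules at B3LYP-D3(BJ)/def2-SVP in the gas phase for the methoxy member, 8.3 kcal/mol, is higher than that for the dimethoxyboryl member, 5.9 kcal/mol. For the ring-closed products, the reaction energy in electronic energy between the separate, relaxed molecules of the two sides at ωB97M-V/def2-TZVP//B3LYP-D3(BJ)/def2-SVP in the gas phase for the methoxy member, -94.4 kcal/mol, is lower than that for the dimethoxyboryl member, -79.9 kcal/mol.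

Then the transition states, member by member. Charges are IAO charges and bond orders are Wiberg bond orders in the IAO basis, at B3LYP-D3(BJ)/def2-SVP. As for position on the path, the transition state is early in both members. Three things to tick off: the two members are about the same in the share of its change in bond order that C8-C1 has made, the share of its change in bond order that O4-C2 has made and the charge on C8, all at the transition state.

Attention goes to what differs. The changed group stands on C2. The next atom to look at is C2 itself. There, the charge on C2 at the transition state of the methoxy member, 0.19 e, is more positive than that at the transition state of the dimethoxyboryl member, -0.11 e. At C1, the other alkyne carbon, the charge on C1 at the transition state of the methoxy member, -0.33 e, is more negative than that at the transition state of the dimethoxyboryl member, -0.22 e. O4 is the atom that bonds to C2, and the charge on O4 at the transition state of the dimethoxyboryl member, -0.32 e, is more positive than that at the transition state of the methoxy member, -0.39 e.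

Does the charge on O4 go along with the barrier here?

In this pair the lower barrier in electronic energy above the separated molecules at ωB97M-V/def2-TZVP//B3LYP-D3(BJ)/def2-SVP in the gas phase goes with the less negative charge on O4 at the transition state.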